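`N/[C:8](O)=[C:7](/O)[C:5]([CH:1]=O)=[CH2:6]>>N[C@@:8](O)([CH:1]=O)[C:7](O)=[C:5]=[CH2:6]` Which carbon of the hydroxy-substituted double bond is at its most positive at the transition state, of the three places on the path? As drawn, the reactant is a branched diene: a methylene-capped double bond whose inner carbon bears a formyl group, joined to a second double bond that bears two hydroxy groups and an amino group. The formyl group migrates: C8-C1 forms and C5-C1 breaks, and the product is an allene next to a quaternary carbon.

In e, and in the order reactant end of the path, transition state, product end, the labelled atoms bear these IAO charges, at B3LYP-D3(BJ)/def2-SVP: C1 0.26, 0.15, 0.23; C5 -0.06, -0.06, -0.08; C7 -0.01, 0.27, 0.16; C8 0.34, 0.25, 0.26; C6 -0.32, -0.26, -0.29. C7 is the hydroxy-bearing carbon between the formyl-bearing carbon and the amino-bearing carbon, and at the transition state C7 is more positive than at the reactant end of the path, by 0.28 e, and than at the product end, by 0.11 e. C1 is the carbonyl carbon of the migrating formyl group; the largest shift toward negative charge among the labelled atoms on the way to the transition state is C1's: 0.11 e.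

Again reactant end, transition state, product end of the path: the Wiberg orders (IAO basis, at B3LYP-D3(BJ)/def2-SVP) of the bonds that change: C8-C1 0.00, 0.67, 0.91; C5-C1 1.06, 0.64, 0.02; C7-C5 1.15, 1.17, 1.76; C5-C6 1.64, 1.95, 1.99; C7-C8 1.42, 1.00, 0.91. The formyl carbon is held by C5 in the reactant and by C8, the carbon with the amino and hydroxy groups, in the product; among the bonds that form or break the one furthest along at the transition state is C8-C1, which forms, at 73% of its change in bond order; the one least far along is C5-C1, which breaks, at 41%. A synchronicity of 1 would mean that the bonds that form or break (C8-C1 and C5-C1) have all gone through the same share of their change in bond order at the transition state; it is 0.71, and the bonds that only change their order are not counted in it. Added up over the changing bonds that end at one atom, the Wiberg orders at the reactant end of the path, at the transition state and at the product end come to: C7 (C7-C5 and C7-C8): 2.57, 2.17, 2.67, lowest at the transition state; C1 (C8-C1 and C5-C1): 1.06, 1.31, 0.93, highest at the transition state. Where a labelled carbon or hydrogen atom with two or more changing bonds is more positive at the transition state than at either end of the path, the sum of these bonds' orders is lowest at the transition state, by 0.10 or more against both ends, in 84 of every 100 such atoms in the steps computed for this set as this one was, neither lowest nor highest by that much in 15, and highest in 1; C7 belongs to the 84 with the lowest sum at the transition state. For this migration of the formyl group the calculation gives a barrier in electronic energy above the minimum at the reactant end of the path at ωB97M-V/def2-TZVP//B3LYP-D3(BJ)/def2-SVP in the gas phase that comes to 65.5 kcal/mol.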